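`CCC(=O)[C@@H:1]1[CH2:7][C:2](OC)=[N:3]1`

C7-C1 breaks, C7-C2 rises to a double bond, N3-C1 rises to a double bond, and C2-N3 drops to a single bond. These four bonds are the ones that change in this single reaction step, written with its labels as `CCC(=O)[C@@H:1]1[CH2:7][C:2](OC)=[N:3]1>>CCC(=O)/[CH:1]=[N:3]/[C:2](OC)=[CH2:7]`.

The reactant `CCC(=O)[C@@H]1CC(OC)=N1` is a four-membered ring of three carbons and one nitrogen, and it carries two substituents. In the labelled form `CCC(=O)[C@@H:1]1[CH2:7][C:2](OC)=[N:3]1`, the ring atoms run C1, C7, C2, N3 and back to C1. C1 is a stereocentre: it holds one hydrogen and a propanoyl group, whose carbonyl carbon is bonded directly to C1. C7 is a methylene group with two hydrogens, lying between C1 and C2. C2 carries a methoxy group through its oxygen and is doubly bonded to N3 as drawn. N3 has no substituent apart from its two ring neighbours. No atom carries a formal charge in either structure.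

The product `C=C(/N=C/C(=O)CC)OC`, labelled `CCC(=O)/[CH:1]=[N:3]/[C:2](OC)=[CH2:7]`, is an isomer of the reactant: no atom enters or leaves. It is an open chain in which C7, C2, N3 and C1 stand in a row. C7 is now a methylene end doubly bonded to C2. C2 still holds the methoxy group and is singly bonded to N3. N3 is doubly bonded to C1, which keeps its hydrogen and the propanoyl group. The ketone carbonyl therefore stands directly on the carbon of the carbon-nitrogen double bond, and the methoxy group stands on the inner carbon of the carbon-carbon double bond. C1 is no longer a stereocentre in the product.

This reaction's class has a card, which rests on 41 reactions of our own computing; each is, as drawn, a four-electron ring opening of a 1-azetine, and has a path that joins its two ends; all of them are computed here along the path that forms the new carbon-nitrogen double bond in the (E) form, and start from a 2-methoxy-1-azetine with a group at position 4. At ωB97M-V/def2-TZVP//B3LYP-D3(BJ)/def2-SVP in the gas phase, all energies are electronic; a barrier counts from the minimum at the reactant end of the path. On the card the middle eight tenths of the barriers run from 27.7 kcal/mol to 38.9 kcal/mol, around a median of 34.8 kcal/mol. As an estimate for a member left out, the median of the others has a mean absolute error of 2.9 kcal/mol; for 54% of the members it lies within two kcal/mol. This reaction's own estimate, made without it, is 34.8 kcal/mol. Computed for this reaction itself, the barrier is 38.9 kcal/mol. Against the card's middle eight tenths this barrier lies at the span's upper edge. The estimate came out 4.1 kcal/mol too low, a miss larger than the card's mean error of 2.9 kcal/mol. At the saddle point, for C7-C1 eight of ten of the card's reactions have 2.12 Å to 2.17 Å, the card estimates 2.16 Å, and the calculation gives 2.17 Å. The saddle point is central, judged by how far the bond changes have come.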